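What happens, bond by bond, in the step `O=[CH:5][N:3](O)C[C:1](=O)[OH:4]>>O=[C:1]1C[N:3]1O.O=[CH:5][OH:4]`, and how high is its barrier?

As drawn, N3 carries three groups: a hydroxyl group, the formyl group with its carbon C5, and a methylene group that leads to C1. C1 is the carbon of a carboxyl group, with a carbonyl oxygen and the hydroxyl oxygen O4. N3-C1 forms and C5-O4 forms, while C1-O4 breaks and N3-C5 breaks. The formyl group thus passes from N3 to O4, and N3 closes onto C1. One product, `O=C1CN1O`, is a three-membered ring that keeps the carbonyl group and the hydroxyl group. The other, `O=CO`, is formic acid.

The forecaster reasoned that the hydroxyl and formyl groups would weaken N3 as a nucleophile. The forecaster thought that O4 would have to attack C5 as a neutral hydroxyl, and that this would be a poor attack. The forecaster reasoned that the three-membered ring would make the step uphill, and that the barrier should stand above the reaction energy. The forecaster expected N3 to close on C1 and O4 to reach for C5 first, with both carbons looking tetrahedral. Only then would C1-O4 and N3-C5 let go, so C5-O4 should form before C1-O4 would break. The forecaster judged that the transition state would be late, close to the products. The forecaster reasoned that bond making and bond breaking would be separated in time, and that the path would therefore run in two stages under one saddle.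

For the path itself, unless something else is named, an energy here is an electronic energy at B3LYP-D3(BJ)/def2-SVP in the gas phase, and a barrier is counted from the minimum at the reactant end of the path. In the same way, the bond orders are of Wiberg's kind, in the IAO basis.

Where does the transition state lie? The transition state lies at 48% of the stretch of the path in which the bonds change. The bonds to read there are N3-C1, C5-O4, C1-O4 and N3-C5: 48% into the stretch of the path in which the bonds change, the electronic energy at B3LYP-D3(BJ)/def2-SVP in the gas phase stands at 85.5 kcal/mol above the minimum at the reactant end of the path; N3-C1 is 1.62 Å long (bond order 0.62), C5-O4 is 1.61 Å long (0.63), C1-O4 is 1.93 Å long (0.34), N3-C5 is 1.57 Å long (0.72). The position of the saddle point: the blind forecast that the transition state would be late does not hold: the four forming and breaking bonds have made 52% of their change in bond order at the transition state, on average: by that measure (under 40% early, over 60% late) it is central; where it lies on the way, in per cent of the stretch, is another measure.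

How high is the barrier? The calculation gives a barrier of 85.1 kcal/mol in electronic energy above the minimum at the reactant end of the path at ωB97M-V/def2-TZVP//B3LYP-D3(BJ)/def2-SVP in the gas phase. Beside it stands a barrier of 85.5 kcal/mol in electronic energy above the minimum at the reactant end of the path at B3LYP-D3(BJ)/def2-SVP in the gas phase. The blind forecast of 48.0 kcal/mol for the barrier in electronic energy above the minimum at the reactant end of the path at B3LYP-D3(BJ)/def2-SVP in the gas phase came out 37.5 kcal/mol too low.

Do the bonds change together or one after the other? Along the path C5-O4 and N3-C1 change together, and along the path C1-O4 changes before N3-C5. As for the sequence, the blind forecast that C5-O4 would change before C1-O4 along the path stays open: the calculation does not settle it. The forecast that the path would run in two stages does not hold: the path runs in one stage.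

At the next point, watch C1-O4 and N3-C5: 74% into the stretch of the path in which the bonds change, the electronic energy at B3LYP-D3(BJ)/def2-SVP in the gas phase stands at 70.1 kcal/mol above the minimum at the reactant end of the path; N3-C1 is 1.40 Å long (bond order 0.96), C5-O4 is 1.38 Å long (0.99), C1-O4 is 2.42 Å long (0.03), N3-C5 is 1.91 Å long (0.30). At 74% of that stretch the path is not yet at its end: the energy there lies 31.6 kcal/mol above the minimum at the product end of the path. The step has a reaction energy in electronic energy between the minima at the two ends of the path at B3LYP-D3(BJ)/def2-SVP in the gas phase that comes to 38.5 kcal/mol.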